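Let us begin with what the forecaster has on the board and what it lacks. It has the two drawn molecules, the product, the list of bonds that change, and the note that the reacting atoms close a ring of six atoms at an endo transition state, with the aldehyde's carbonyl group s-cis to the reacting double bond beside it. It has no geometry, no energy, no charge. For our own bookkeeping, partner A is `[CH2:2]=[CH:5]/[CH:7]=[CH:8]/c1cccs1`, which bears C2, C5, C7 and C8, and partner B is `[CH2:4]=[CH:9]C=O`, which bears C4 and C9. The whole change, with labels, is `c1csc(/[CH:8]=[CH:7]/[CH:5]=[CH2:2])c1.O=C[CH:9]=[CH2:4]>>O=C[C@H:9]1[CH2:2][CH:5]=[CH:7][C@@H:8](c2cccs2)[CH2:4]1`.

We read the drawing before anything else. The thiophene ring hangs on C8, at one end of the four-carbon chain, and C2 is the unsubstituted methylene end. In partner B the aldehyde group sits on C9, and C4 is the free methylene end. C2-C9 forms and C8-C4 forms. C5-C7 rises to a double bond. C2-C5 drops to a single bond, C7-C8 drops to a single bond, and C9-C4 drops to a single bond. The product is a cyclohexene that carries the thienyl group and the aldehyde group on ring carbons.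

Now the forecaster's line of thought. The forecaster reasoned that the thienyl group feeds electron density into the chain, so that C2 should be the most nucleophilic carbon of the four. It mistook C9 for the electrophilic terminus of the other molecule, though that terminus is really the β carbon C4, and it expected C2-C9 to be the tighter contact at the transition state. The forecaster argued that the thienyl group on C8 would spread out positive charge that develops in the chain, and it expected C8-C4 to be the longer of the two contacts for that reason. For the barrier, the forecaster pictured a donating chain meeting an accepting alkene, which should give a height below that of an unactivated pair. The forecaster judged that the transition state would be early, since it thought both molecules polarised and the reaction strongly energy-releasing.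

We turn to the optimised saddle point, and we start with geometry. It is a true saddle point with a single imaginary frequency of 460i cm-1. On the side of the free methylene end of partner A, we find C2-C9 measuring 2.31 Å at the transition state, against C2-C9 measuring 1.55 Å at the product end of the path. For this contact, the blind forecast of 2.12 Å for C2-C9 at the transition state came out 0.19 Å too short. On the thienyl side, the structure has C8-C4 measuring 2.14 Å, and the same pair of atoms ends as C8-C4 measuring 1.56 Å at the product end of the path. The blind forecast of 2.52 Å for C8-C4 at the transition state came out 0.38 Å too long. Side by side, C8-C4 at the transition state, 2.14 Å, is shorter than C2-C9, 2.31 Å.

How do the two contacts move in the imaginary mode? There, of the stretching of the two forming bonds in the imaginary mode, C2-C9 makes up 49%, and of the stretching of the two forming bonds in the imaginary mode, C8-C4 makes up 51%.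

Next we ask how much bonding is already present, and we need a convention for that: by bond order is meant the Wiberg bond order in the IAO basis, by charge the IAO charge, at B3LYP-D3(BJ)/def2-SVP. With it, C2-C9 has covered 32% of the way to its product bond order at the transition state, and C8-C4 has covered 42% of the way to its product bond order. Within the chain of partner A we read a bond order of 1.48 for C2-C5, a bond order of 1.43 for C5-C7 and a bond order of 1.37 for C7-C8. As an overall figure, the two forming bonds have made 37% of their change in bond order on average. On the position of the saddle point along the way, the blind forecast that the transition state would be early holds: the transition state is early.

A word on where the electrons go between the two molecules: partner A has given up 0.10 e of charge at the transition state, and partner B has taken up 0.10 e of charge at the transition state.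

Only now do we write energies on the board, and we fix the convention once: unless something else is named, an energy here is an electronic energy with zero-point energy at ωB97M-V/def2-TZVP on geometries from B3LYP-D3(BJ)/def2-SVP in the gas phase, and a barrier is counted from the separated molecules. For the whole reaction we get a reaction energy in electronic energy with zero-point energy between the separate, relaxed molecules of the two sides at ωB97M-V/def2-TZVP//B3LYP-D3(BJ)/def2-SVP in the gas phase that comes to -36.1 kcal/mol. As to the course of the path, the path runs in one stage. The height of its one saddle point is a barrier in electronic energy with zero-point energy above the separated molecules at ωB97M-V/def2-TZVP//B3LYP-D3(BJ)/def2-SVP in the gas phase that comes to 19.6 kcal/mol. Against that figure, the blind forecast of 16.5 kcal/mol for the barrier in electronic energy with zero-point energy above the separated molecules at ωB97M-V/def2-TZVP//B3LYP-D3(BJ)/def2-SVP in the gas phase came out 3.1 kcal/mol too low.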